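`O=[N+]([O-])[C@H:8]1[CH2:7][C:3](c2ccccc2)=[N:2]1`

Let us start with the ring on the board. It has four atoms, one of them nitrogen. The nitro group sits on C8, and C8 also carries one hydrogen, so C8 has four different neighbours and is drawn as a stereocentre. Beside C8 stand N2 on one side and the methylene carbon C7 on the other. The phenyl group sits on C3, which is joined to C7 by a single bond and to N2 by a double bond. N2 carries no substituent of its own: its two neighbours are C3 and C8. In the nitro group, the nitrogen is drawn with a positive formal charge and one oxygen with a negative one.

Here is the whole change as drawn: `O=[N+]([O-])[C@H:8]1[CH2:7][C:3](c2ccccc2)=[N:2]1>>O=[N+]([O-])/[CH:8]=[N:2]\[C:3](c1ccccc1)=[CH2:7]`. As drawn, from left to right, this step is a four-electron ring opening of a 1-azetine.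

Let us read the arrow bond by bond. C7-C8 breaks, and it is the one bond on the board that is lost. N2-C8 rises to a double bond. C7-C3 rises to a double bond. C3-N2 drops to a single bond. On the right we have an open chain: the nitro group on C8, then N2, then C3 with its phenyl group, and C7 as a methylene end on C3. The four-membered ring is gone, and the phenyl ring is untouched. C8 now has three neighbours: the hydrogen, the nitro group and N2. N2 keeps the same two neighbours, C3 and C8, on both sides of the arrow.

Two conventions go on the board now: what follows is electronic energy at B3LYP-D3(BJ)/def2-SVP in the gas phase wherever nothing else is named, with each barrier counted from the minimum at the reactant end of the path; the bond orders are of Wiberg's kind, in the IAO basis. We walk from the reactant end and keep our eye on C7-C8. 25% into the stretch of the path in which the bonds change, the electronic energy at B3LYP-D3(BJ)/def2-SVP in the gas phase stands at 28.9 kcal/mol above the minimum at the reactant end of the path; C7-C8 is 1.96 Å long (bond order 0.76).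

At what point of the path is C7-C8 half changed? C7-C8 is half changed at 44% of the stretch of the path in which the bonds change.

Where does the transition state lie? The transition state comes at 44% of that stretch, and judged by how far the bond changes have come, the transition state is central.

How high does it stand? The calculation finds a barrier in electronic energy above the minimum at the reactant end of the path at B3LYP-D3(BJ)/def2-SVP in the gas phase that comes to 35.1 kcal/mol. Beside it we write a barrier in electronic energy above the minimum at the reactant end of the path at ωB97M-V/def2-TZVP//B3LYP-D3(BJ)/def2-SVP in the gas phase that comes to 39.4 kcal/mol.

How many stages does the path have? The path has a single stage.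

We look at C7-C8 once more. 98% into the stretch of the path in which the bonds change, the electronic energy at B3LYP-D3(BJ)/def2-SVP in the gas phase stands at 14.0 kcal/mol above the minimum at the reactant end of the path; C7-C8 is 2.65 Å long (bond order 0.09). The point at 98% of that stretch is not the path's end: its energy stands 10.4 kcal/mol above the minimum at the product end of the path. For the whole step the calculation gives a 3.6 kcal/mol reaction energy in electronic energy between the minima at the two ends of the path at B3LYP-D3(BJ)/def2-SVP in the gas phase.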